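The reactant `C/[CH:2]=[C:9](\O)[CH:4](O)[NH2:5]` is an open chain. C2 carries a methyl group and is joined to C9 by a double bond; C9 bears a hydroxyl group and is bonded to C4; C4 bears a second hydroxyl group and the amino nitrogen N5. The product `C[CH:2]1[C:9](O)([NH2:5])[CH:4]1O` is a cyclopropane whose ring atoms are C2, C9 and C4, and in it the amino group stands on C9, next to the hydroxyl group that was there from the start. Reading one drawing against the other gives the list of changes. C4-C2 forms and closes the ring. C9-N5 forms and C4-N5 breaks, so the nitrogen moves from one carbon to its neighbour. C9-C2 drops to a single bond. At the saddle point the reacting atoms C2, C9, C4 and N5 make up a ring of four atoms.

How much of this geometry, and of the energy it costs, can be had from related reactions before this case is treated by itself? That depends on what the relatives are.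

What makes these reactions one class: C4-C2 and C9-N5 form, C4-N5 breaks, and C9-C2 changes its bond order; one reactant molecule; the RGD1 data set, computed anew at B3LYP-D3(BJ)/def2-SVP. Nothing else is shared by rule. The numbers of the class are counted over the 32 reactions of this class from the RGD1 data set that we have computed anew, each with a path of our own that joins its two ends.

The lengths come before the energies. How widely do the relatives scatter in the two bonds to nitrogen? For the forming bond the spread runs from a 10th-percentile C9-N5 length of 1.66 Å at the transition states of the class to a 90th-percentile C9-N5 length of 2.05 Å. For the breaking bond the upper end is a 90th-percentile C4-N5 length of 2.14 Å.

What does the card then say about the present saddle point, and where does the optimised structure stand? For the ring-closing bond, the class card's estimate of 1.62 Å for C4-C2 at the transition state, made without this reaction, came out 0.83 Å too short. For the migrating nitrogen's new bond, the class card's estimate of 1.90 Å for C9-N5 at the transition state, made without this reaction, came out 0.31 Å too long. For its old bond, the class card's estimate of 1.61 Å for C4-N5 at the transition state, made without this reaction, came out 0.40 Å too short. The optimised saddle point itself has 2.45 Å for C4-C2 and 1.59 Å for C9-N5 and 2.01 Å for C4-N5 at the transition state. Between the two bonds to nitrogen, C4-N5 at the transition state, 2.01 Å, is longer than C9-N5, 1.59 Å.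

Lengths of unlike bonds do not say directly how far a change has gone, and a second measure is needed: bond orders are Wiberg bond orders in the IAO basis, at B3LYP-D3(BJ)/def2-SVP. On that measure, at the transition state, C9-N5 and C4-N5 are about equally far along. How does the ring closure stand against the shift of nitrogen? Here at the transition state, C4-C2 is less advanced than C9-N5, and at the transition state, C4-C2 is less advanced than C4-N5. As to the place of the saddle point along the path, this is a central transition state.

Only now the energies, and a convention is due: energies are given in electronic energy at ωB97M-V/def2-TZVP//B3LYP-D3(BJ)/def2-SVP in the gas phase, unless something else is named, and a barrier is counted from the minimum at the reactant end of the path. The anchor is a median barrier of the class of 79.4 kcal/mol in electronic energy above the minimum at the reactant end of the path. The upper reach of the distribution is marked by a 90th-percentile barrier of the class of 103.4 kcal/mol. The median is a statistic of the set and is not this reaction's barrier; what the card yields for this reaction is an estimate, distinct from a calculation of it. For the present case, the class card's estimate of 79.3 kcal/mol for the barrier in electronic energy above the minimum at the reactant end of the path at ωB97M-V/def2-TZVP//B3LYP-D3(BJ)/def2-SVP in the gas phase, made without this reaction, came out 0.2 kcal/mol too low. How reliable is such an estimate across the set? Its record is a mean absolute error of 11.9 kcal/mol for the card's own estimate of the barrier in electronic energy (the median of the other members), each member left out in turn. In addition, for 16% of the members the left-out estimate lies within two kcal/mol of the calculated barrier. One close result and the card's general record are separate statements, and both are given so that the reader can weigh them. For the reaction treated by itself, the path from open chain to cyclopropane has a reaction energy of 10.2 kcal/mol in electronic energy between the minima at the two ends of the path at ωB97M-V/def2-TZVP//B3LYP-D3(BJ)/def2-SVP in the gas phase. Its saddle point stands at a barrier of 79.5 kcal/mol in electronic energy above the minimum at the reactant end of the path at ωB97M-V/def2-TZVP//B3LYP-D3(BJ)/def2-SVP in the gas phase.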